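For `c1ccccc1Cn1nc(-c2ncc(C[OH:7])s2)c2c1cccc2.c1c[n+:5]([C:6](=O)C(C)C)ccc1N1CCCC1.[C:2](=O)(C)[O-:8]>>c1ccccc1Cn1c2c(c(-c3ncc(s3)C[O:7][C:6](C(C)C)=O)n1)cccc2.[OH:8][C:2](C)=O.c1[n:5]ccc(c1)N1CCCC1`, what is the barrier, and how long are the changing bonds at the transition state?

The forecaster thought of this step as one kinetic event. It reasoned that O7 should attack C6 and that the acetate should take the hydroxyl proton through O8. The forecaster was shown the structures, the changing bonds, the method and what was asked, and no number. What happens here is an acyl transfer from an acyl pyridinium ion to an alcohol, with a carboxylate taking the proton.

Let us read the drawing together. O7 is the hydroxyl oxygen of the substrate and carries H7. C6 is the carbonyl carbon of the isobutyryl pyrrolidinopyridinium and is joined to the ring nitrogen N5. O8 is the charged oxygen of the acetate, on C2. Across the arrow O7-C6 and H7-O8 form, while C6-N5 and O7-H7 break.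

Now the barrier. The forecaster expected the reactants to lie as a tight ion pair held by electrostatics. That stabilisation should cost some barrier since the charge would have to be reorganised. Charge neutralisation should give a powerful driving force because cation and anion would both disappear into neutral products. The forecaster judged the acyl pyridinium very electrophilic, but it thought the pyrrolidine group would temper this and make the pyridine a poorer leaving group. The forecaster expected the branched isopropyl group to hinder attack at C6. The forecaster weighed these points and guessed one value for the barrier.

For the transition state the forecaster expected a structure like the addition stage with C6 pyramidalised. The O7-C6 bond should be partly formed, and it should be shorter than a van der Waals contact yet longer than a finished ester bond. The forecaster reasoned that C6-N5 should be stretched but unbroken because departure of the pyridine would lag behind attack.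

Now the calculation. The neural network potential OrbMol v2 gave the geometries and energies. The potential imitates ωB97M-V with def2-TZVPD. Every electronic energy includes a correction from a small network taught on like steps at the potential's target DFT level. Values are gas-phase electronic energy, counted from the reactant-side minimum; at the start of the path the molecules form a single complex.

The computation gives a 6.4 kcal/mol barrier. The blind guess of 10.0 kcal/mol for the barrier turned out 3.6 kcal/mol too high. The same step carries a -12.5 kcal/mol reaction energy from one end of the path to the other, the products staying together as one complex. The start is one located arrangement of the partners, in one conformer, which need not be the lowest.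

Next, the proton. The reactant has O7-H7 at 1.00 Å at the path's reactant end. The transition state has O7-H7 at 1.23 Å in the transition state beside H7-O8 of length 1.18 Å at the saddle. The product has H7-O8 measuring 0.98 Å at the path's end. Bond orders are Wiberg's, taken from GFN2-xTB. The saddle point shows O7-H7 with a bond order of 0.36 at the transition state beside H7-O8 with a bond order of 0.47. Its acetate part has C2-O8 with a bond order of 1.32.

Let us go on to the carbonyl carbon and the incoming oxygen. The product has an O7-C6 distance of 1.37 Å at the end of the path. The saddle point shows O7-C6 with a bond order of 0.30. The optimised structure there has an O7-C6 distance of 1.97 Å at the saddle. The forecast of 1.72 Å for O7-C6 proved 0.25 Å too short.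

That leaves the link to the ring nitrogen. The reactant has C6-N5 at 1.47 Å at the start of the path. The saddle point shows C6-N5 with a bond order of 0.83. Its geometry has a C6-N5 separation of 1.52 Å in the transition state. The guess of 1.62 Å for C6-N5 was 0.10 Å too long. Electronic energies include no zero-point energy, while a hydrogen moves in this step. At the end of this path the pyridine has left the carbon; a shallow tetrahedral adduct on the way is not ruled out at the reference level.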